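In `CC[S@@:4](=O)[O:9][CH2:6][C:3]#[C:2]c1ccoc1>>CC[S:4](=O)(=[O:9])[C:2](c1ccoc1)=[C:3]=[CH2:6]`, the bonds to be made and broken are C2-S4 and C6-O9. As drawn, from left to right, this step is a [2,3] rearrangement of a propargyl sulfinate to an allenyl sulfone.

What does the reactant carry at these atoms? Sulfur S4 bears an ethyl group, a doubly bonded oxygen and the singly bonded O9, and the drawing fixes its configuration. O9 links S4 to the methylene carbon C6. C6 is joined to the alkyne carbon C3, and C3 is triple-bonded to C2. C2 bears a furan ring, attached through a ring carbon that has no bond to the ring oxygen.

Where does sulfur find its new partner? C2-S4 forms at the alkyne carbon that bears the furan ring, and C6-O9 breaks at the other end of the chain. O9-S4 rises to a double bond.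

What is new in the product? C3-C6 rises to a double bond, and C2-C3, triple in the reactant, is double in the product, which gives an allene with C3 between C2 and C6 and with C6 as its methylene end. C2 now bears the furan ring and S4, and S4 bears two doubly bonded oxygens, the ethyl group and C2.

The geometries come from B3LYP-D3(BJ)/def2-SVP; the barriers, electronic energies in the gas phase, count from the reactant at its lowest located minimum.

35.1 kcal/mol at B3LYP-D3(BJ)/def2-SVP, 29.1 kcal/mol at B3LYP-D3(BJ)/def2-TZVP: this step's barrier moves by -6.0 kcal/mol between the two. Computed alike, 85 steps of its class show a median move of -6.2 kcal/mol; eight of ten moves range from -7.2 kcal/mol to -5.6 kcal/mol: this step lies inside that span. On a next step computed alike the B3LYP-D3(BJ)/def2-SVP barrier and the class's median together estimate the barrier that B3LYP-D3(BJ)/def2-TZVP would give, allowance 1.0 kcal/mol: no fewer than eight of ten counted steps lay within the allowance. Before anything is added, this step's two barriers stand 6.0 kcal/mol apart; the median puts the sum at 28.9 kcal/mol, a distance of 0.2 kcal/mol: within the allowance. This step is not among the 85 steps counted.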